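Notes on a carbon shift in an enone, reading the drawing of `C/[CH:6]=[CH:9]\[C:7](=O)[CH2:8]N>>C[CH:6]([CH:9]=[C:7]=O)[CH2:8]N` atom by atom. C6 carries the methyl group and is double-bonded to C9. C9 has only its hydrogen and sits between C6 and the carbonyl carbon C7. C7 holds the oxygen and also C8, a methylene that bears the amino group. C8-C6 forms and C8-C7 breaks, so C8 moves from C7 to C6. C7-C9 rises to a double bond and C9-C6 drops to a single bond, which leaves C7 as a ketene carbon and C6 saturated. At the transition state the reacting atoms form a ring of four atoms.

The forecaster pictured a saturated carbon shifting across a three-carbon unit through one bridged structure. It reasoned that this passage would suffer from a poor orbital match. The forecaster expected an uphill step with the conjugation lost. The forecaster argued that such a step should have a late transition state. A single pericyclic-type event should change the two bonds synchronously and should run in one stage. The forecaster inferred its barrier from the poor orbital match, the lost conjugation and the uphill energy.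

What follows is electronic energy at B3LYP-D3(BJ)/def2-SVP in the gas phase wherever nothing else is named, with each barrier counted from the minimum at the reactant end of the path. Also, bond orders are Wiberg bond orders in the IAO basis.

Where does the transition state lie? The transition state comes at 39% of the stretch of the path in which the bonds change. Now the two bonds at C8: 39% into the stretch of the path in which the bonds change, the electronic energy at B3LYP-D3(BJ)/def2-SVP in the gas phase stands at 81.2 kcal/mol above the minimum at the reactant end of the path; C8-C6 is 2.51 Å long (bond order 0.28), C8-C7 is 2.25 Å long (0.36). As for the position of this saddle point, the blind forecast that the transition state would be late does not hold: the two forming and breaking bonds have made 45% of their change in bond order at the transition state, on average: by that measure (under 40% early, over 60% late) it is central; where it lies on the way, in per cent of the stretch, is another measure.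

Do C8-C6 and C8-C7 change together or one after the other? At the transition state, C8-C6 is less advanced than C8-C7. Over the whole stretch, C8-C6 is half changed at 50% of the stretch of the path in which the bonds change. For the partner bond, C8-C7 is half changed at 34% of that stretch. The blind forecast that the two bonds would change together along the path has the numbers leaning against it: they put C8-C7 ahead, though not by enough on every measure for a firm call.

How high is the climb? It comes out as a barrier in electronic energy above the minimum at the reactant end of the path at ωB97M-V/def2-TZVP//B3LYP-D3(BJ)/def2-SVP in the gas phase that comes to 88.7 kcal/mol. Next to that stands a barrier in electronic energy above the minimum at the reactant end of the path at B3LYP-D3(BJ)/def2-SVP in the gas phase that comes to 81.2 kcal/mol. The blind forecast of 56.0 kcal/mol for the barrier in electronic energy above the minimum at the reactant end of the path at B3LYP-D3(BJ)/def2-SVP in the gas phase was 25.2 kcal/mol too low.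

Regarding the shape of the path, the blind forecast that the path would run in one stage holds: the path runs in one stage.

Once more the pair C8-C6 and C8-C7: 100% into the stretch of the path in which the bonds change, the electronic energy at B3LYP-D3(BJ)/def2-SVP in the gas phase stands at 27.2 kcal/mol above the minimum at the reactant end of the path; C8-C6 is 1.76 Å long (bond order 0.89), C8-C7 is 2.70 Å long (0.01). The point at 100% of that stretch is not the path's end: its energy stands 22.1 kcal/mol above the minimum at the product end of the path. The step has a reaction energy in electronic energy between the minima at the two ends of the path at B3LYP-D3(BJ)/def2-SVP in the gas phase that comes to 5.1 kcal/mol.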